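A forecaster here has the drawn structures, the list of bonds that change, the level of theory and the medium in hand; every number from the calculation stays out of view. The reactant, `O=[C:1]1[CH2:7][C@@H:2](c2ccoc2)[O:3]1`, is a four-membered ring that carries a furan ring on one of its carbons and a carbonyl oxygen on another. The labels fix the atoms: C1 is the carbonyl carbon, O3 is the ring oxygen, C2 is the ring carbon that bears the furan ring and one hydrogen, and C7 is the methylene carbon between C1 and C2. The ring bonds C7-C1 and C2-O3 break. O3-C1 rises to a double bond in the departing carbon dioxide, `O=C=O`, and C7-C2 rises to a double bond in the vinyl group of `C=Cc1ccoc1`.

The forecaster reasoned that the two ring bonds would break in one concerted step. The forecaster argued that a synchronous version of this cycloreversion should be formally forbidden, and that the transition state should therefore be asynchronous. The forecaster thought that the polar C2-O3 would stretch furthest and that C7-C1 would trail it. The furan ring was thought to be electron-rich and conjugating, so it should stabilise positive character on C2 during that stretch. The forecaster assumed that the fragment made of C1 and O3 would take up the negative charge. The forecaster reasoned that conjugation of the new alkene with the furan ring should add to the push. The forecaster concluded that the barrier should lie clearly below that of the same ring without a furan substituent. At the transition state C2-O3 should be substantially broken, whereas C7-C1 should be only moderately elongated. The forecaster pictured zwitterion-like character at that point. The carbon dioxide fragment should be starting to straighten by then, while the alkene would still be unformed. The forecaster judged that the transition state should be central, since the ring would already be largely disrupted.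

How high is the climb from the ring to the saddle point? For the energies that follow, the level is PBE0-D3(BJ)/def2-TZVP//B3LYP-D3(BJ)/def2-SVP in the gas phase and the energies are given in electronic energy, unless something else is named; a barrier is counted from the minimum at the reactant end of the path. The calculation gives a 32.7 kcal/mol barrier in electronic energy above the minimum at the reactant end of the path at PBE0-D3(BJ)/def2-TZVP//B3LYP-D3(BJ)/def2-SVP in the gas phase. The blind forecast of 37.0 kcal/mol for the barrier in electronic energy above the minimum at the reactant end of the path at PBE0-D3(BJ)/def2-TZVP//B3LYP-D3(BJ)/def2-SVP in the gas phase was 4.3 kcal/mol too high. For the whole step, the computed result is a reaction energy in electronic energy between the minima at the two ends of the path at PBE0-D3(BJ)/def2-TZVP//B3LYP-D3(BJ)/def2-SVP in the gas phase that comes to -11.7 kcal/mol.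

What does the saddle point look like? It has a single imaginary frequency of 716i cm-1. In that mode, of the stretching of the two breaking bonds in the imaginary mode, C7-C1 makes up 70%. The optimised geometry has C7-C1 measuring 1.53 Å at the reactant end of the path and C7-C1 measuring 1.71 Å at the transition state. The forecast of 1.90 Å for C7-C1 was 0.19 Å too long. The second ring bond to break starts from C2-O3 measuring 1.48 Å at the reactant end of the path and reaches C2-O3 measuring 2.25 Å at the transition state. The forecast of 2.10 Å for C2-O3 was 0.15 Å too short, which counts as a hit.

How much of each bond change is done at that point? On the electronic side, bond orders are Wiberg bond orders in the IAO basis and charges are IAO charges, at B3LYP-D3(BJ)/def2-SVP. The two ring bonds that break stand at a C7-C1 bond order of 0.65 at the transition state and a C2-O3 bond order of 0.16. The two remaining bonds on the list show a C7-C2 bond order of 1.20 and an O3-C1 bond order of 1.49. In terms of progress, C7-C1 has covered 31% of the way to its product bond order, while C2-O3 has covered 81% of the way to its product bond order. On average the two breaking bonds stand at 56% of their change in bond order. The saddle point has a synchronicity of 0.56 at the transition state. On its position along the path, the blind forecast that the transition state would be central holds: the transition state is central.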